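In `c1coc(/[CH:2]=[CH:4]\[CH2:3][O:9][CH:5]=[CH2:7])n1` an oxazole ring, five-membered as drawn, is attached through its carbon between oxygen and nitrogen to C2. C2 is doubly bonded to C4, and C4 carries the methylene C3. C3 is bound to the ether oxygen O9, and O9 carries a vinyl group, C5 and its terminal methylene C7.

Which bonds have to change to reach `c1coc([C@@H:2]([CH2:7][CH:5]=[O:9])[CH:4]=[CH2:3])n1`? C7-C2 forms and O9-C3 breaks. C5-O9 rises to a double bond, giving an aldehyde, and C3-C4 rises to a double bond, giving a terminal vinyl group. C7-C5 drops to a single bond, and C4-C2 drops to a single bond. C2 ends up as a stereocentre bearing the oxazole, the vinyl group and the chain to the aldehyde. At the saddle point the reacting atoms form a ring of six atoms, in a boat shape.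

How high is this saddle point, and does the answer depend on the kind of energy that is quoted? A convention comes first: energies are given in electronic energy at ωB97M-V/def2-TZVP//B3LYP-D3(BJ)/def2-SVP in the gas phase, unless something else is named, and a barrier is counted from the reactant at its lowest located minimum. On that footing the calculation finds a 42.1 kcal/mol barrier in electronic energy above the reactant at its lowest located minimum at ωB97M-V/def2-TZVP//B3LYP-D3(BJ)/def2-SVP in the gas phase.

What does the zero-point energy do to it? According to the computed frequencies, going from electronic energy to electronic energy with zero-point energy at B3LYP-D3(BJ)/def2-SVP in the gas phase lowers the barrier, counted from the reactant at its lowest located minimum, by 1.8 kcal/mol.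

And the thermal terms that lead to the enthalpy? Here going from electronic energy to enthalpy at B3LYP-D3(BJ)/def2-SVP in the gas phase lowers the barrier, counted from the reactant at its lowest located minimum, by 2.0 kcal/mol.

What is meant by the next kind? The free energy of activation is the difference in free energy between the transition state and the reactant, with the entropy term at the chosen temperature included beside the enthalpy. For this step, going from electronic energy to free energy (harmonic, 1 atm) at B3LYP-D3(BJ)/def2-SVP in the gas phase moves the barrier, counted from the reactant at its lowest located minimum, by 0.8 kcal/mol, which counts as about the same.

Does the treatment of the low modes matter? With the other treatment the result is a 40.9 kcal/mol barrier in free energy (low modes after Grimme, 1 atm) above the reactant at its lowest located minimum at ωB97M-V/def2-TZVP//B3LYP-D3(BJ)/def2-SVP in the gas phase.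

What remains is the standard state. One molecule goes in and one comes out. With the harmonic treatment the computed value is a 41.3 kcal/mol barrier in free energy (harmonic, 1 M) above the reactant at its lowest located minimum at ωB97M-V/def2-TZVP//B3LYP-D3(BJ)/def2-SVP in the gas phase.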